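The forecaster saw the drawn step and the bonds marked as changing. It saw no number from any calculation. The drawn step is `CNC(=O)[c:9]1[c:5]([O:3][CH2:7][CH:11]=[CH2:10])cc[cH:8][cH:4]1>>CNC(=O)[C@:9]1([CH2:10][CH:11]=[CH2:7])[C:5](=[O:3])C=C[CH:8]=[CH:4]1`.

The step drawn here, read from left to right, is a Claisen-type [3,3]-sigmatropic rearrangement of an allyl vinyl or allyl aryl ether, sulfide or amine.

What has to change in the bonds? O3 joins C5 of the ring to the allyl chain through C7, and the chain ends in the alkene carbon C10. C9, the ring neighbour of C5, bears the amide group. As drawn, C9-C10 forms and O3-C7 breaks. C5-O3 rises to a double bond, C7-C11 rises to a double bond, and C11-C10 drops to a single bond. The allyl chain thus passes from O3 to C9, which ends as a quaternary carbon beside the new carbonyl at C5. At the transition state six of the eight labelled atoms form a ring, in a boat arrangement.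

What barrier should such a step have? The forecaster reasoned that the ring would give up its aromatic character on the way to the product, and that the transition state would already carry much of that loss. It reasoned that turning C9 into a quaternary centre would cost extra, and that conjugation of the amide with the ring would be lost. The forecaster judged that the boat arrangement would add a further torsional cost. The forecaster concluded that these costs would stack up in the barrier.

What should the transition state look like? The forecaster pictured O3-C7 stretched past its equilibrium length and C9-C10 still long. It reasoned that the ring would resist disruption, so that breaking should run somewhat ahead of making. The forecaster concluded that the transition state would be central.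

Now the energies of the path. The setting, unless another is named: electronic energy, ωB97M-V/def2-TZVP//B3LYP-D3(BJ)/def2-SVP, the gas phase, with a barrier measured from the minimum at the reactant end of the path. The step comes with a reaction energy that comes to 7.7 kcal/mol in electronic energy between the minima at the two ends of the path at ωB97M-V/def2-TZVP//B3LYP-D3(BJ)/def2-SVP in the gas phase. For the climb to the saddle point, the calculation gives a barrier of 38.3 kcal/mol in electronic energy above the minimum at the reactant end of the path at ωB97M-V/def2-TZVP//B3LYP-D3(BJ)/def2-SVP in the gas phase. The blind forecast of 38.0 kcal/mol for the barrier in electronic energy above the minimum at the reactant end of the path at ωB97M-V/def2-TZVP//B3LYP-D3(BJ)/def2-SVP in the gas phase came out 0.3 kcal/mol too low, which counts as a hit.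

What do the two changing bonds measure at the saddle point? Take the breaking bond. The path opens with O3-C7 measuring 1.44 Å at the reactant end of the path, and the optimised saddle point has O3-C7 measuring 2.32 Å at the transition state. The forecast of 1.95 Å for O3-C7 came out 0.37 Å too short.

Then the forming bond. The path closes with C9-C10 measuring 1.60 Å at the product end of the path, and the saddle point has C9-C10 measuring 2.36 Å at the transition state. The forecast of 2.20 Å for C9-C10 came out 0.16 Å too short.

How do the electrons stand at that point? Charges are IAO charges and bond orders are Wiberg bond orders in the IAO basis, at B3LYP-D3(BJ)/def2-SVP. The oxygen that leaves the allyl chain carries a charge of -0.37 e on O3 at the reactant end of the path, and the saddle point gives it a charge of -0.47 e on O3 at the transition state. The carbon on the other side of that bond carries a charge of -0.04 e on C7 at the reactant end of the path, and the saddle point gives it a charge of -0.16 e on C7 at the transition state. Within the ring of reacting atoms, the computed structure has a C5-O3 bond order of 1.44. Along the allyl chain it has a C7-C11 bond order of 1.55 and a C11-C10 bond order of 1.43.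

Last, how far have the two main bonds come, and where on the path does the saddle point stand? The computed structure has a C9-C10 bond order of 0.28 and an O3-C7 bond order of 0.20. C9-C10 has made 32% of its change in bond order, and O3-C7 has made 78% of its change in bond order. O3-C7 is further along than C9-C10 at the transition state, with a synchronicity of 0.58 at the transition state. On average the two forming and breaking bonds stand at 55% of their change in bond order at the transition state. The path runs in one stage. The blind forecast that the transition state would be central holds: this is a central transition state.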